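Let us look at what sits where in `COC(=O)O[c:11]1[c:5]([O:10][CH2:4][CH:13]=[CH2:2])[cH:12][cH:3][cH:9][cH:7]1>>COC(=O)O[C@:11]1([CH2:2][CH:13]=[CH2:4])[C:5](=[O:10])[CH:12]=[CH:3][CH:9]=[CH:7]1`. On the left we have a six-membered carbon ring with two oxygens on neighbouring carbons. C5 bears O10, and O10 carries the allyl chain C4, C13, C2. C11 bears the methyl carbonate group through its own oxygen, and its other ring neighbour, C7, carries a hydrogen. On the right, C11 holds both the carbonate oxygen and the allyl chain, now attached through C2, and C5 has become a ketone carbon.

The step drawn here, read from left to right, is a Claisen-type [3,3]-sigmatropic rearrangement of an allyl vinyl or allyl aryl ether, sulfide or amine.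

As drawn, C11-C2 forms and O10-C4 breaks. C5-O10 and C4-C13 rise to double bonds, and C13-C2 drops to a single bond. Around the ring, C12-C3 and C9-C7 rise to double bonds, while C11-C5, C7-C11, C5-C12 and C3-C9 drop to single bonds. At the saddle point, the six atoms of the ring in which the bonds form and break lie roughly as in the boat form of cyclohexane.

From the structures the forecaster reasoned that a boat path should cost more than a chair path. It thought the carbonate on C11 should stiffen that carbon and offer the new carbon-carbon bond no help. It assumed that forcing the ring into a dienone should give the saddle point a later character. For the product, the forecaster expected the lost aromatic ring to outweigh the trade of a carbon-oxygen bond for a carbon-carbon bond and the new carbonyl. It reasoned that the conjugated dienone should soften the climb to an uphill intermediate.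

How high is this saddle point? What follows is electronic energy at ωB97M-V/def2-TZVP on geometries from B3LYP-D3(BJ)/def2-SVP in the gas phase, with each barrier counted from the reactant at its lowest located minimum, wherever nothing else is named. The calculation places the saddle point at a 45.1 kcal/mol barrier at ωB97M-V/def2-TZVP//B3LYP-D3(BJ)/def2-SVP in the gas phase, in electronic energy, above the reactant at its lowest located minimum. The blind forecast of 38.0 kcal/mol for the barrier in electronic energy above the reactant at its lowest located minimum at ωB97M-V/def2-TZVP//B3LYP-D3(BJ)/def2-SVP in the gas phase came out 7.1 kcal/mol too low.

Now we go through the kinds of energy. Zero-point energy is the vibrational energy that a molecule keeps even at absolute zero. With that term in place we write a 42.8 kcal/mol barrier at ωB97M-V/def2-TZVP//B3LYP-D3(BJ)/def2-SVP in the gas phase, in electronic energy with zero-point energy, above the reactant at its lowest located minimum. Enthalpy comes next, with a 42.7 kcal/mol barrier at ωB97M-V/def2-TZVP//B3LYP-D3(BJ)/def2-SVP in the gas phase, in enthalpy, above the reactant at its lowest located minimum. Free energy brings a 43.5 kcal/mol barrier at ωB97M-V/def2-TZVP//B3LYP-D3(BJ)/def2-SVP in the gas phase, in free energy (harmonic, 1 atm), above the reactant at its lowest located minimum. Treating the low modes after Grimme, we arrive at a 43.2 kcal/mol barrier at ωB97M-V/def2-TZVP//B3LYP-D3(BJ)/def2-SVP in the gas phase, in free energy (low modes after Grimme, 1 atm), above the reactant at its lowest located minimum. For the standard state we write a 43.5 kcal/mol barrier at ωB97M-V/def2-TZVP//B3LYP-D3(BJ)/def2-SVP in the gas phase, in free energy (harmonic, 1 M), above the reactant at its lowest located minimum and a 43.2 kcal/mol barrier at ωB97M-V/def2-TZVP//B3LYP-D3(BJ)/def2-SVP in the gas phase, in free energy (low modes after Grimme, 1 M), above the reactant at its lowest located minimum.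

Where does the step lead? The geometry level gives an 11.6 kcal/mol reaction energy at B3LYP-D3(BJ)/def2-SVP in the gas phase, in electronic energy, between the minima at the two ends of the path. The single-point level gives a 9.8 kcal/mol reaction energy at ωB97M-V/def2-TZVP//B3LYP-D3(BJ)/def2-SVP in the gas phase, in electronic energy, between the minima at the two ends of the path. The calculation also has an 8.9 kcal/mol reaction energy at ωB97M-V/def2-TZVP//B3LYP-D3(BJ)/def2-SVP in the gas phase, in electronic energy, between the reactant and the product, each at its lowest located minimum. The blind forecast of 4.0 kcal/mol for the reaction energy in electronic energy between the reactant and the product, each at its lowest located minimum at ωB97M-V/def2-TZVP//B3LYP-D3(BJ)/def2-SVP in the gas phase came out 4.9 kcal/mol too low.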